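For the difluoromethyl member the reaction as drawn is `CO[c:4]1[cH:8][cH:7]o[cH:3]1.FC(F)[CH:9]=[O:6]>>CO[C:4]1=[CH:8][C@@H:7]2O[C@H:3]1[C@@H:9](C(F)F)[O:6]2`. The furan carries a methoxy group on C4. C4 stands next to C3, and C3 and C7 are the two ring carbons bonded to the ring oxygen. The aldehyde brings C9 and O6. C3-C9 forms and C7-O6 forms, and the reacting atoms make a ring of six at an exo transition state in both members.

What is changed? The group on C9 differs and nothing else. C9 is an atom that receives a new bond, and its group is difluoromethyl in `O=CC(F)F` and 3-fluorophenyl in `O=Cc1cccc(F)c1`.

What should that change do to the barrier? The forecaster reasoned that the barrier would depend on how electrophilic C9 was. It expected the difluoromethyl group to make C9 markedly more electrophilic and to stabilize negative charge on O6 through its inductive pull. The forecaster argued that the aromatic ring would stabilize the carbon-oxygen double bond by conjugation, and that its fluorine would act only weakly on the carbonyl. The forecaster concluded that the difluoromethyl member would have the lower barrier and guessed at the size of the gap.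

Unless the sentence names something else, read every energy as electronic energy at ωB97M-V/def2-TZVP on geometries from B3LYP-D3(BJ)/def2-SVP in the gas phase and every barrier as measured from the separated molecules. The blind forecast that the difluoromethyl member would have the lower barrier holds: the barrier in electronic energy above the separated molecules at ωB97M-V/def2-TZVP//B3LYP-D3(BJ)/def2-SVP in the gas phase for the difluoromethyl member, 11.8 kcal/mol, is lower than that for the 3-fluorophenyl member, 19.6 kcal/mol. Turning to the size of the separation, the blind forecast of 4.0 kcal/mol for the gap by which the difluoromethyl member would lie below the other, both barriers taken in electronic energy above the separated molecules at ωB97M-V/def2-TZVP//B3LYP-D3(BJ)/def2-SVP in the gas phase, came out 3.8 kcal/mol too small. From one member to the other, the barrier in electronic energy above the separated molecules at ωB97M-V/def2-TZVP//B3LYP-D3(BJ)/def2-SVP in the gas phase of the 3-fluorophenyl member lies 7.8 kcal/mol above that of the difluoromethyl member.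

What do the two transition states look like? Charges are IAO charges and bond orders are Wiberg bond orders in the IAO basis, at B3LYP-D3(BJ)/def2-SVP. The varied group stands on C9. The next bond to ask about is C3-C9, and with it the charges on the reacting atoms. The two members are about the same in the share of its change in bond order that C3-C9 has made, the charge on C3, the charge on C7, the charge on C9 and the charge on O6, all at the transition state.

How far has the other new bond come? At the far end of the diene, the share of its change in bond order that C7-O6 has made at the transition state of the 3-fluorophenyl member, 40%, is larger than that at the transition state of the difluoromethyl member, 32%.

How do the two new bonds stand to each other within each member? C3-C9 is further along than C7-O6 at the transition state of the difluoromethyl member, and C3-C9 is further along than C7-O6 at the transition state of the 3-fluorophenyl member. As for the place of the saddle point on the path, the transition state is central in both members.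

Where does the step end? In both drawn products C4-C8 is a double bond and C9-O6 is a single bond. The reaction energy in electronic energy between the separate, relaxed molecules of the two sides at ωB97M-V/def2-TZVP//B3LYP-D3(BJ)/def2-SVP in the gas phase for the 3-fluorophenyl member, -2.3 kcal/mol, is higher than that for the difluoromethyl member, -11.4 kcal/mol.

What do the barriers look like at the level of the geometries? The barrier in electronic energy above the separated molecules at B3LYP-D3(BJ)/def2-SVP in the gas phase for the 3-fluorophenyl member, 19.4 kcal/mol, is higher than that for the difluoromethyl member, 9.4 kcal/mol.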